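What can be trusted before any number arrives? Only the drawing: `C[Si](C)(C)[C:9](=[CH2:6])/[CH:5]=[CH:1]\[CH:11]=[CH:2]/[CH3:4]>>C[Si](C)(C)/[C:9]([CH3:6])=[CH:5]/[CH:1]=[CH:11]\[CH:2]=[CH2:4]`. The trimethylsilyl group sits on C9, and C9 is bonded to the methylene end C6. At the other end of the chain, the methyl carbon C4 is bonded to C2 and carries H4.

What has to change? The H4-C6 bond forms and the H4-C4 bond breaks. C4-C2, C11-C1 and C5-C9 each rise to a double bond, while C2-C11, C1-C5 and C9-C6 each drop to a single bond.

The step drawn here, read from left to right, is a [1,7]-sigmatropic hydrogen shift.

How hard should that be? The forecaster reasoned that a chain of this length could twist its two ends past each other. It thought the antarafacial path allowed. The forecaster assumed the trimethylsilyl group would be a spectator. How should the energy balance look? The forecaster reasoned that the substitution gained at one end would be roughly offset by what was lost at the other. The forecaster expected a step close to thermoneutral and slightly downhill.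

Before any figure can be tested, what is being counted has to be fixed. The level is ωB97M-V/def2-TZVP//B3LYP-D3(BJ)/def2-SVP in the gas phase and the energies are given in electronic energy, unless something else is named; a barrier is counted from the reactant at its lowest located minimum. For this saddle point the calculation finds a 26.8 kcal/mol barrier in electronic energy above the reactant at its lowest located minimum at ωB97M-V/def2-TZVP//B3LYP-D3(BJ)/def2-SVP in the gas phase. As to the height of the climb, the blind forecast of 24.0 kcal/mol for the barrier in electronic energy above the reactant at its lowest located minimum at ωB97M-V/def2-TZVP//B3LYP-D3(BJ)/def2-SVP in the gas phase came out 2.8 kcal/mol too low.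

Does the answer depend on where the count begins? The calculation also arrives at a 24.4 kcal/mol barrier in electronic energy above the minimum at the reactant end of the path at ωB97M-V/def2-TZVP//B3LYP-D3(BJ)/def2-SVP in the gas phase.

A sceptic next asks what happens when the geometries stay fixed and only the energy method changes. On the geometries optimised at B3LYP-D3(BJ)/def2-SVP, the saddle point's and those of the minima on both sides, the barrier in electronic energy above the reactant at its lowest located minimum in the gas phase comes to 19.5 kcal/mol at B3LYP-D3(BJ)/def2-SVP, 23.4 kcal/mol at B3LYP/6-31G(d), 17.9 kcal/mol at PBE0-D3(BJ)/def2-SVP, 19.8 kcal/mol at PBE0-D3(BJ)/def2-TZVP and 26.8 kcal/mol at ωB97M-V/def2-TZVP. Taking the shifts in turn, set against B3LYP-D3(BJ)/def2-SVP, B3LYP/6-31G(d)//B3LYP-D3(BJ)/def2-SVP raises the barrier, counted from the reactant at its lowest located minimum, by 3.9 kcal/mol, both in electronic energy in the gas phase. Next, set against B3LYP-D3(BJ)/def2-SVP, PBE0-D3(BJ)/def2-SVP//B3LYP-D3(BJ)/def2-SVP lowers the barrier, counted from the reactant at its lowest located minimum, by 1.6 kcal/mol, both in electronic energy in the gas phase. Last, set against B3LYP-D3(BJ)/def2-SVP, PBE0-D3(BJ)/def2-TZVP//B3LYP-D3(BJ)/def2-SVP moves the barrier, counted from the reactant at its lowest located minimum, by 0.3 kcal/mol, which counts as about the same, both in electronic energy in the gas phase.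

Where does the step lead? It leads to a reaction energy of 1.0 kcal/mol in electronic energy between the minima at the two ends of the path at ωB97M-V/def2-TZVP//B3LYP-D3(BJ)/def2-SVP in the gas phase. The same two ends also carry a reaction energy of 0.4 kcal/mol in electronic energy between the minima at the two ends of the path at B3LYP-D3(BJ)/def2-SVP in the gas phase. Then comes a reaction energy of -1.8 kcal/mol in electronic energy between the separate, relaxed molecules of the two sides at ωB97M-V/def2-TZVP//B3LYP-D3(BJ)/def2-SVP in the gas phase. The blind forecast of -1.5 kcal/mol for the reaction energy in electronic energy between the separate, relaxed molecules of the two sides at ωB97M-V/def2-TZVP//B3LYP-D3(BJ)/def2-SVP in the gas phase came out 0.3 kcal/mol too high, which counts as a hit.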